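Take the structures as drawn. You have one aldehyde with a methoxymethyl group, `COC[CH:7]=[O:4]`, and a ketene, `O=[C:6]=[CH:3]F` in the fluoro member and `C[CH:3]=[C:6]=O` in the methyl member. What differs between the two? Only the group on C3, the terminal carbon of the ketene: a fluorine in one member, a methyl group in the other. That group stands directly on a reacting atom. Two bonds form, C3-C7 to the aldehyde carbon and C6-O4 to the aldehyde oxygen, while C3-C6 drops to a single bond and C7-O4 drops to a single bond. Each product holds a four-membered ring, `COC[C@H]1OC(=O)[C@@H]1F` and `COC[C@@H]1OC(=O)[C@H]1C`.

What would a forecaster say from the structures alone? The forecaster reasoned that the attack of O4 on C6 would control the step, and that negative charge would build up on C3. It argued that fluorine would pull electron density away by induction, and that this would make C6 a better target and ease the charge on C3. The forecaster expected a methyl group to do the reverse. It reasoned that a group placed directly on a reacting atom would have a real electronic effect. The forecaster concluded that the fluoro member would have the lower barrier, and it guessed a figure for the gap.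

Unless something else is named, an energy here is an electronic energy at ωB97M-V/def2-TZVP on geometries from B3LYP-D3(BJ)/def2-SVP in the gas phase, and a barrier is counted from the separated molecules. The blind forecast that the fluoro member would have the lower barrier holds: the barrier in electronic energy above the separated molecules at ωB97M-V/def2-TZVP//B3LYP-D3(BJ)/def2-SVP in the gas phase for the fluoro member, 11.0 kcal/mol, is lower than that for the methyl member, 21.9 kcal/mol. As for the size of the gap, the blind forecast of 4.0 kcal/mol for the gap by which the fluoro member would lie below the other, both barriers taken in electronic energy above the separated molecules at ωB97M-V/def2-TZVP//B3LYP-D3(BJ)/def2-SVP in the gas phase, came out 6.9 kcal/mol too small. In the calculation, the barrier in electronic energy above the separated molecules at ωB97M-V/def2-TZVP//B3LYP-D3(BJ)/def2-SVP in the gas phase of the methyl member lies 10.9 kcal/mol above that of the fluoro member.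

Now look at each transition state. By bond order is meant the Wiberg bond order in the IAO basis, at B3LYP-D3(BJ)/def2-SVP. The changed group stands on C3. The next bond to ask about is C3-C7. How long is it at the saddle point? In the optimised structures, C3-C7 at the transition state of the fluoro member, 2.43 Å, is longer than that bond at the transition state of the methyl member, 2.39 Å. How far has that bond come? The share of its change in bond order that C3-C7 has made at the transition state of the methyl member, 31%, is larger than that at the transition state of the fluoro member, 24%.

Then turn to the other new bond, C6-O4, between the central carbon and the aldehyde oxygen. What is its length? C6-O4 at the transition state of the fluoro member, 1.80 Å, is longer than that bond at the transition state of the methyl member, 1.73 Å. And what share of its change has it made? The share of its change in bond order that C6-O4 has made at the transition state of the fluoro member, 37%, is smaller than that at the transition state of the methyl member, 46%.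

Where does each saddle point stand on the path? The transition state is early in both members. And where does the step end? The reaction energy in electronic energy between the separate, relaxed molecules of the two sides at ωB97M-V/def2-TZVP//B3LYP-D3(BJ)/def2-SVP in the gas phase for the fluoro member, -47.7 kcal/mol, is lower than that for the methyl member, -37.0 kcal/mol. How far does the contrast in barriers hang on the method? The barrier in electronic energy above the separated molecules at B3LYP-D3(BJ)/def2-SVP in the gas phase for the fluoro member, 7.4 kcal/mol, is lower than that for the methyl member, 18.1 kcal/mol.

And the C6-O4 distance at the transition state: does it go along with the barrier here?

In this pair the lower barrier in electronic energy above the separated molecules at ωB97M-V/def2-TZVP//B3LYP-D3(BJ)/def2-SVP in the gas phase goes with the longer C6-O4 distance at the transition state.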